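Seeing `CCc1ccccc1O[C@H]1c2ccccc2CO[C@H]1C[N:6](C)CCC[CH2:3][Br:9]>>CCc1ccccc1O[C@H]1c2ccccc2CO[C@H]1C[N+:6]1(C)CCC[CH2:3]1.[Br-:9]`, the forecaster thought first of the lone pair on N6, which would attack C3 from the back and expel bromide. In kind, the step is a cyclisation in which an amine drives out bromide from its own chain. What the drawing itself gives: N6 is a neutral tertiary nitrogen at one end of a four-carbon chain, and C3 at the other end of that chain carries Br9. In the product N6 carries a positive charge and is bonded to C3, and Br9 is a bromide anion. N6-C3 forms and C3-Br9 breaks. The new ring in the product has five atoms. So one neutral molecule gives a cation and an anion.

The forecaster reasoned that in the gas phase only the mutual attraction of the developing charges and the polarisability of the large molecule would stabilise the transition state. It expected this to push the barrier up, and it expected the carbon-bromine bond to be stretched a good deal before the charge separation was paid back by the new bond. Several features should pull the other way. It thought a trialkyl nitrogen would be a good, polarisable nucleophile. Bromide should be a good leaving group, and the primary carbon C3 should be open to attack. The forecaster judged that closing a five-membered ring would cost little. The departing bromide might also nestle against polarised hydrogens next to the nitrogen, for some extra electrostatic help. Against this, the short tether should keep N6, C3 and Br9 from lying in a straight line, and that should cost some orbital overlap. For the transition state it expected C3-Br9 to lie well beyond its normal length, and it expected N6-C3 to lie somewhat beyond the final bond.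

The origin of both geometries and energies is OrbMol v2, a neural network potential. The zero is the minimum at the start of the path, with gas-phase electronic energy. Wiberg bond orders stem from GFN2-xTB.

For the step as drawn the computation gives a 12.8 kcal/mol reaction energy from one end of the path to the other, with the products together as an ion pair. The climb itself comes out as a barrier of 25.7 kcal/mol. The blind forecast of 22.0 kcal/mol for the barrier ended up 3.7 kcal/mol too low. The path was followed from a single initial conformer.

Now the carbon-bromine bond. The reactant has C3-Br9 at 1.96 Å at the reactant end of the path. At the transition state the computed structure has C3-Br9 with a bond order of 0.53 at the transition state and C3-Br9 at 2.52 Å at the saddle point. The forecast of 2.55 Å for C3-Br9 lay 0.03 Å too long.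

Then the nitrogen-carbon bond. In the product the computed structure shows N6-C3 at 1.55 Å at the path's product end. The saddle point shows N6-C3 with a bond order of 0.35 in the transition state and N6-C3 at 2.01 Å at the transition state. The guess of 2.05 Å for N6-C3 came out 0.04 Å too long. The potential stands in for ωB97M-V with def2-TZVPD. The reaction energy is uphill only because nothing solvates the ions in the gas phase: in a polar solvent such a ring closure runs downhill, to the ammonium salt.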